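`O=C[C:1]1=[CH:6][C@H:7](c2ccccc2)[N:2]=[N:8][CH2:9]1`

On the ring of the reactant, a phenyl group sits on C7, which also carries one hydrogen and is a stereocentre; a formyl group sits on C1; and C9 is a methylene next to N8: `O=C[C:1]1=[CH:6][C@H:7](c2ccccc2)[N:2]=[N:8][CH2:9]1>>O=C[C:1](/[CH:6]=[CH:7]\c1ccccc1)=[CH2:9].[N:2]#[N:8]`. The step drawn here, read from left to right, is a retro-Diels-Alder loss of dinitrogen from a 3,6-dihydropyridazine to a diene.

The left side is one molecule, `O=C[C:1]1=[CH:6][C@H:7](c2ccccc2)[N:2]=[N:8][CH2:9]1`, a six-membered ring with four carbons and two nitrogens. Its ring double bonds join C6 to C1 and N2 to N8. The right side holds two molecules: the open-chain diene `[CH2:9]=[C:1](C=O)/[CH:6]=[CH:7]\c1ccccc1` and dinitrogen, `[N:2]#[N:8]`. The ring opens at two places: C7-N2 breaks and C9-N8 breaks. No pair of atoms that stands apart in the reactant is bonded on the product side. The other changes lie in bonds already drawn: C6-C1 drops to a single bond, C7-C6 rises to a double bond, C1-C9 rises to a double bond, and N8-N2 rises to a triple bond. N2 and N8 end as the two atoms of dinitrogen. C9 ends as the methylene end of the diene, on the carbon that bears the formyl group. In the diene, C7 is no stereocentre: it is an alkene carbon bearing the phenyl group, and the C7-C6 double bond is drawn with the phenyl group and C1 on the same side.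

The level is B3LYP-D3(BJ)/def2-SVP in the gas phase, for geometries and harmonic frequencies too; in this class one molecule becomes two; both reaction energies are taken between the separate, relaxed molecules of the two sides, the reactant side's energy being taken off the product side's. This step has an electronic reaction energy of -30.8 kcal/mol; with zero-point energy it stands at -34.8 kcal/mol: a correction of -4.0 kcal/mol. The correction is a change in zero-point energy, the energy that every vibration keeps even at absolute zero: one molecule ends as two, so some vibrations have turned into free motion, and the product side holds less zero-point energy. Taking every class together, over 8,144 computed steps in which one molecule becomes two, none larger than 24 non-hydrogen atoms, the median of the corrections is -3.8 kcal/mol and four in five fall between -5.0 kcal/mol and -2.4 kcal/mol; without a class to go by, the estimate is the electronic reaction energy less 3.8 kcal/mol, give or take 1.4 kcal/mol. -4.0 kcal/mol is the median correction of 345 counted steps of this one class; four in five of them lie from -4.3 kcal/mol to -3.7 kcal/mol; the step told here stands inside that range. Knowing the class sharpens the estimate: take 4.0 kcal/mol off the electronic reaction energy of a further step to reach the one with zero-point energy, margin 0.3 kcal/mol, as far as that range reaches from the median; neither margin says how accurate a reaction energy is at this level: each measures the spread of the correction. This step by the coarser rule: -34.6 kcal/mol, against -34.8 kcal/mol from the calculation, a gap of 0.2 kcal/mol, inside that rule's margin of 1.4 kcal/mol. The class's rule on this step: -30.8 kcal/mol less 4.0 kcal/mol gives -34.8 kcal/mol, which is the computed value to the tenth; here the class's rule comes nearer. With the geometries unchanged, a better level, ωB97M-V/def2-TZVP, gives this step an electronic reaction energy of -35.9 kcal/mol.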